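As drawn, the two cases differ in one group only. The hydroxymethyl member closes as `OC[C:2](/[CH:6]=[CH:7]\[CH:4]=[CH2:5])=[CH2:3]>>OC[C:2]1=[CH:6][CH:7]=[CH:4][CH2:5][CH2:3]1`, and the trifluoroacetyl member starts from `O=C(C(F)(F)F)[C:2](/[CH:6]=[CH:7]\[CH:4]=[CH2:5])=[CH2:3]` and closes in the same way. In each triene the chain runs C3, C2, C6, C7, C4, C5, with methylene ends at C3 and C5. C5-C3 forms and a six-membered ring closes. C2-C3 drops to a single bond, C6-C2 rises to a double bond, C7-C6 drops to a single bond, C4-C7 rises to a double bond and C5-C4 drops to a single bond. The varied group stands on C2, an atom directly bonded to the reacting terminus C3. One member has a saturated carbon bearing a hydroxyl there; the other has a carbonyl bearing a trifluoromethyl group.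

The forecaster reasoned that the hydroxymethyl group would act much like a plain alkyl group. It reasoned that this group would hardly touch the energy of the cyclic transition state. The forecaster thought the trifluoroacetyl group would stay conjugated along the whole path. The forecaster argued that the carbonyl would strongly withdraw electrons from the triene, and it reasoned that the repulsion between the termini would ease at the transition state. In the forecaster's view the trifluoromethyl group should intensify this withdrawal. The forecaster expected the trifluoroacetyl member to have the lower barrier, and it guessed a size for the gap.

Here the level is ωB97M-V/def2-TZVP//B3LYP-D3(BJ)/def2-SVP in the gas phase, energies are told in electronic energy and a barrier is measured from the reactant at its lowest located minimum, save where something else is named. The blind forecast that the trifluoroacetyl member would have the lower barrier holds: the barrier in electronic energy above the reactant at its lowest located minimum at ωB97M-V/def2-TZVP//B3LYP-D3(BJ)/def2-SVP in the gas phase for the hydroxymethyl member, 27.8 kcal/mol, is higher than that for the trifluoroacetyl member, 23.6 kcal/mol. In the calculation, the barrier in electronic energy above the reactant at its lowest located minimum at ωB97M-V/def2-TZVP//B3LYP-D3(BJ)/def2-SVP in the gas phase of the trifluoroacetyl member lies 4.2 kcal/mol below that of the hydroxymethyl member. For the size of the difference, the blind forecast of 2.0 kcal/mol for the gap by which the trifluoroacetyl member would lie below the other, both barriers taken in electronic energy above the reactant at its lowest located minimum at ωB97M-V/def2-TZVP//B3LYP-D3(BJ)/def2-SVP in the gas phase, came out 2.2 kcal/mol too small.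

Each member's transition state comes next. Charges are IAO charges and bond orders are Wiberg bond orders in the IAO basis, at B3LYP-D3(BJ)/def2-SVP. The inquiry opens with the new bond C5-C3 and its two termini. The two members are about the same in the C5-C3 distance and the charge on C5, all at the transition state. The terminus bonded to C2 is C3, and its charge is the next thing to read. The charge on C3 at the transition state of the trifluoroacetyl member, -0.24 e, is more positive than that at the transition state of the hydroxymethyl member, -0.28 e. The position of each transition state along the path is stated member by member: the transition state of the hydroxymethyl member is central, while the transition state of the trifluoroacetyl member is early.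

At the end of the step stand the rings `OCC1=CC=CCC1` and `O=C(C1=CC=CCC1)C(F)(F)F`. For the step as a whole, the reaction energy in electronic energy between the reactant and the product, each at its lowest located minimum at ωB97M-V/def2-TZVP//B3LYP-D3(BJ)/def2-SVP in the gas phase for the hydroxymethyl member, -23.1 kcal/mol, is higher than that for the trifluoroacetyl member, -27.0 kcal/mol. A second pair of computed barriers completes the comparison: the barrier in electronic energy above the reactant at its lowest located minimum at B3LYP-D3(BJ)/def2-SVP in the gas phase for the trifluoroacetyl member, 20.1 kcal/mol, is lower than that for the hydroxymethyl member, 26.0 kcal/mol.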